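Faced with `C=CC[N:9]=[N+:6]=[N-:8].C[C:7](C1CCC1)=[CH2:5]>>C=CC[N:9]1[N:6]=[N:8][C@@:7](C)(C2CCC2)[CH2:5]1`, the forecaster reasoned that neither molecule would be polarised strongly toward the other. As drawn, from left to right, this step is a 1,3-dipolar cycloaddition of an azide to an alkene.

Partner A is `C=CC[N:9]=[N+:6]=[N-:8]`, which bears N6, N8 and N9, and partner B is `[CH2:5]=[C:7](C)C1CCC1`, which bears C5 and C7. In the azide, N9 carries the allyl chain, N6 stands in the middle of the three nitrogens and N8 sits at the free end. In the alkene, C5 is the methylene end and C7 carries a methyl group and the cyclobutyl ring. Two bonds form, N9-C5 and N8-C7. N9-N6 drops to a single bond, and C5-C7 drops to a single bond. The product carries a five-membered ring of three nitrogens and two carbons, with the allyl chain still on one of those nitrogens and its own double bond untouched.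

How high should the climb be? The forecaster reasoned that the frontier orbitals would match poorly and that the barrier would be high. It argued that bringing two neutral molecules together would cost entropy and that the free-energy barrier would gain from this.

What should the two new bonds look like at the transition state? The forecaster judged C7 the harder site to reach because it bears both the methyl and the cyclobutyl group. It reasoned that N8-C7 would stay long there and that N9-C5 could advance further toward the open methylene carbon.

Where should the saddle point sit between reactants and product? The forecaster pictured both new bonds still well beyond their final lengths and the azide only partly bent. It concluded that the transition state would be central.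

What does the climb cost in the calculation? For every figure from here on, unless the sentence names something else, read every energy as free energy (low modes after Grimme, 1 M) at ωB97M-V/def2-TZVP on geometries from B3LYP-D3(BJ)/def2-SVP in the gas phase and every barrier as measured from the complex of the two partners. The saddle point carries a single imaginary frequency of 369i cm-1, and the path runs in one stage.

Which pair of frontier orbitals lies closest? The gap from the HOMO of partner A to the LUMO of partner B at B3LYP-D3(BJ)/def2-SVP, 7.6 eV, is larger than the gap from the HOMO of partner B to the LUMO of partner A at B3LYP-D3(BJ)/def2-SVP, 5.9 eV.

What does it take to deform each molecule? The electronic distortion energy of partner B at B3LYP-D3(BJ)/def2-SVP in the gas phase, 8.1 kcal/mol, is smaller than that of partner A, 22.1 kcal/mol. Once the attraction between the two enters the account, the 22.1 kcal/mol of electronic energy to distort partner A, the 8.1 kcal/mol of electronic energy to distort partner B and the electronic interaction energy of -15.9 kcal/mol between them add up to the barrier of 14.3 kcal/mol in electronic energy above the separated molecules at B3LYP-D3(BJ)/def2-SVP in the gas phase. The climb itself comes out as a 27.1 kcal/mol barrier at ωB97M-V/def2-TZVP//B3LYP-D3(BJ)/def2-SVP in the gas phase, in free energy (low modes after Grimme, 1 M), above the complex of the two partners. The blind forecast of 30.0 kcal/mol for the barrier in free energy (low modes after Grimme, 1 M) above the complex of the two partners at ωB97M-V/def2-TZVP//B3LYP-D3(BJ)/def2-SVP in the gas phase was 2.9 kcal/mol too high. Beyond the saddle point, the path closes with a -22.5 kcal/mol reaction energy at ωB97M-V/def2-TZVP//B3LYP-D3(BJ)/def2-SVP in the gas phase, in free energy (low modes after Grimme, 1 M), between the minima at the two ends of the path.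

What do the two new bonds measure at the top of the climb? The optimised structure has N9-C5 measuring 2.15 Å at the transition state. The forecast of 2.15 Å for N9-C5 was exactly right, which counts as a hit. The second new bond appears as N8-C7 measuring 2.17 Å. The forecast of 2.35 Å for N8-C7 was 0.18 Å too long. For scale, the finished ring carries N9-C5 measuring 1.46 Å at the product end of the path and N8-C7 measuring 1.50 Å.

How much of the change has happened at the saddle point? To weigh that, charges are IAO charges and bond orders are Wiberg bond orders in the IAO basis, at B3LYP-D3(BJ)/def2-SVP. The two new bonds stand at N9-C5 with a bond order of 0.33 at the transition state and N8-C7 with a bond order of 0.33. Among the bonds already present, the computed structure has N9-N6 with a bond order of 1.43, C5-C7 with a bond order of 1.53 and N6-N8 with a bond order of 2.07.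

Has charge passed between the molecules by then? Partner A has taken up 0.07 e of charge at the transition state, and partner B has given up 0.07 e of charge at the transition state.

Where, then, does the saddle point sit? The two new bonds share a synchronicity of 0.98 at the transition state. The two forming bonds have made 34% of their change in bond order on average at the transition state. The blind forecast that the transition state would be central does not hold: the saddle point is early.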